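`CN(C)C(=O)[C:1](=[CH2:6])[CH2:3][O:2][S@@:7](C)=O`

The ring of atoms in which the bonds change holds five at the saddle point, C6, C1, C3, O2 and S7, and the reaction as drawn is `CN(C)C(=O)[C:1](=[CH2:6])[CH2:3][O:2][S@@:7](C)=O>>CN(C)C(=O)[C:1]([CH2:6][S:7](C)(=O)=[O:2])=[CH2:3]`. The step drawn here, read from left to right, is a [2,3] rearrangement of an allyl sulfinate to an allyl sulfone. The reactant carries a dimethylamide group on C1. C1 also bears a double bond to the methylene end C6 and a single bond to the methylene C3. C3 carries O2, and O2 links on to S7. S7 is a stereocentre as drawn, with a methyl group and a doubly bonded oxygen besides O2. C6 and S7 are unbonded in the reactant, at opposite ends of the chain. C6-S7 forms and C3-O2 breaks. C1-C3 rises to a double bond, C6-C1 drops to a single bond, and O2-S7 rises to a double bond. New in the product: S7 bears C6 and two doubly bonded oxygens, one of them O2, and is a stereocentre no more, while C3 is now the methylene end on C1. The two barriers are taken from the reactant at its lowest located minimum; one level serves throughout, B3LYP-D3(BJ)/def2-SVP in the gas phase, for geometries and harmonic frequencies too; in this class one molecule passes through the saddle point. Zero-point energy is what a molecule's vibrations keep at absolute zero; a barrier takes in its change from starting point to saddle point. A correction of -0.9 kcal/mol leads from this step's barrier of 32.1 kcal/mol in electronic energy to 31.2 kcal/mol with zero-point energy. Among 98 steps of this class the correction runs from -1.5 kcal/mol to -0.9 kcal/mol in four cases of five, with -1.2 kcal/mol as its median; the step told here lies at the upper end of that range. To estimate a further step of this class, take 1.2 kcal/mol off its electronic barrier and expect to be within 0.3 kcal/mol, as for at least four in five counted steps. Here: 32.1 kcal/mol less 1.2 kcal/mol leaves 30.9 kcal/mol, against 31.2 kcal/mol computed: 0.3 kcal/mol apart, inside the margin.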